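Question: for the two computed steps laid end to end below, which bonds change in each step, what does each saddle point look like, and what energy profile does the chain of steps have as a whole?

Answer. The first structure is `[H]/N=C(\N)C(C)C(C)=O`, with labels `[H]/[N:3]=[C:4](\N)[CH:8](C)[C:5](C)=O`. Read it from the left. N3 is an imine nitrogen that bears one hydrogen and is doubly bonded to C4. C4 also bears an amino group and is singly bonded to C8. C8 is a saturated carbon with one hydrogen, a methyl group and the acetyl carbon C5. C5 carries its own methyl group and the carbonyl oxygen. The four atoms N3, C4, C8 and C5 form an open run in the drawing, with N3 and C5 at its two tips. In step 1 N3-C5 forms and C5-C8 breaks. The acetyl group changes its seat from carbon to nitrogen, and two neighbouring bonds adjust in the drawing: N3-C4 drops to a single bond, and C4-C8 rises to a double bond.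

That gives `C/C=C(\N)NC(C)=O`, with labels `C[C:5](=O)[NH:3]/[C:4](N)=[CH:8]/C`. In this product the acetyl carbon C5 is bonded to N3, and N3 bears one hydrogen. C4 holds N3 and the amino group by single bonds and is doubly bonded to C8, which bears a hydrogen and a methyl group. Both sides of this step are open chains; no ring has opened or closed between them.

At the saddle point the reacting atoms form a ring of four atoms: N3, C4, C8 and C5. How far is C5 from each of its two partners in that picture? The optimised structure has lengths of 2.06 Å for C5-C8 and 1.61 Å for N3-C5 at the saddle point of step 1. A word on terms: by bond order is meant the Wiberg bond order in the IAO basis, by charge the IAO charge, at B3LYP-D3(BJ)/def2-SVP on the data set's geometries. What do the bond orders say of the four bonds of this ring? The calculation finds a C5-C8 bond order of 0.44 at the saddle point of step 1 and an N3-C5 bond order of 0.72. The two bonds that change only their order show an N3-C4 bond order of 1.36 and a C4-C8 bond order of 1.15.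

How high is this saddle point? At B3LYP-D3/TZVP in the gas phase, all energies are electronic energies, without zero-point or thermal corrections; a barrier counts from the molecule before its step, optimised on its own. From the RGD1 data set come the energies, at B3LYP-D3/TZVP; from us the bond orders and charges, at B3LYP-D3(BJ)/def2-SVP on its geometries; the set tied each saddle point to its reaction by a trained classifier and reports no path followed from any of them at a DFT level. The data set lists step 1 in the opposite direction: there the side told here as the reactant is listed as the product, and the barrier told here is counted from the data set's own energies of the saddle point and of that side. For the acetyl shift the computed result is a barrier of 47.5 kcal/mol for step 1. Comparing its two sides gives a reaction energy of -2.0 kcal/mol for step 1.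

Before any label is carried on, its standing has to be stated. One atom, one label, from the first structure to the last: that is our bookkeeping. Among like atoms of a molecule the calculations do not say which one carries a label on.

The second step begins with `C/[CH:8]=[C:4](\N)[NH:3][C:5](C)=O`. In it N3 bridges C5 and C4, and C8 is the carbon at the other side of the double bond of C4. In step 2 C5-C4 and N3-C8 form and N3-C5 breaks. In the drawing C4-C8 drops to a single bond. The result is `CC(=O)[C@@]1(N)N[C@@H]1C`, with labels `C[C:5](=O)[C@:4]1(N)[C@@H:8](C)[NH:3]1`. Here N3, C4 and C8 close a ring of three atoms. C4 is a saturated ring carbon with four neighbours: N3, C8, the amino group and the acetyl carbon C5. N3 bears one hydrogen and has exchanged C5 for C8 as a partner. C8 bears its hydrogen and its methyl group, and both C4 and C8 are drawn as stereocentres. The acetyl group, which stood on nitrogen in the reactant of this step, stands on carbon in its product.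

At the saddle point of this step the reacting atoms form a ring of four atoms: C5, C4, C8 and N3. What are the distances in it? The computed geometry shows lengths of 1.66 Å for C5-C4 and 2.11 Å for N3-C8 and 1.50 Å for N3-C5 at the saddle point of step 2. In bond orders the two forming bonds come out as a C5-C4 bond order of 0.65 and an N3-C8 bond order of 0.40. The breaking bond has an N3-C5 bond order of 0.86, and beside it stands a C4-C8 bond order of 1.35. How high is the climb here? In energy this ring closure has a barrier of 91.9 kcal/mol for step 2. In the other direction there is a reverse barrier of 63.6 kcal/mol for step 2. Its two sides give a reaction energy of 28.3 kcal/mol for step 2.

With the last side reached, the labels can be compared end to end. From the first structure to the last, by the labels: C5-C4 and N3-C8 are there at the end and were not at the start; C5-C8 was there at the start and is not at the end; N3-C5 forms and breaks again on the way.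

What does the energy profile of this road look like as a whole? We have joined these steps, which the data set holds as separate entries: one entry's product is the next entry's reactant, and its energies in the two entries agree within 0.05 kcal/mol. The numbers do not say that a molecule would take this road. On one common scale we find the saddle point of step 1 lying 47.5 kcal/mol above the starting molecule. Next on that scale comes the product of step 1 lying 2.0 kcal/mol below the starting molecule. At that product two directions can be compared: from the product of step 1 it is 49.5 kcal/mol back over step 1's saddle point and 91.9 kcal/mol on over step 2's: the way back is the lower one. On the last structure: this chain ends 26.3 kcal/mol above the starting molecule. For the second saddle point, in full: the saddle point of step 2 lies 89.9 kcal/mol above the starting molecule: the product of step 1 lies 2.0 kcal/mol below the starting molecule, and step 2's barrier of 91.9 kcal/mol comes on top of that. On the two barriers set side by side: the largest barrier, 91.9 kcal/mol, is step 2's, and no rise to a later saddle point is larger: judged by electronic energy, step 2 is the slowest step of this chain. And on the top of this road: the saddle point of step 2, 89.9 kcal/mol above the starting molecule, is the highest point of this chain.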